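`C[C:6]#[N+:9][CH-:5]/[C:3](C)=[C:4](/c1cccnc1)[CH3:1]`

C4 carries the methyl group C1 and a pyridine ring, C3 carries a second methyl group, and C6 carries a third, as drawn in `C[C:6]#[N+:9][CH-:5]/[C:3](C)=[C:4](/c1cccnc1)[CH3:1]>>C/[CH:6]=[N:9]/[CH:5]=[C:3](/C)[C:4](c1cccnc1)=[CH2:1]`.

As drawn, from left to right, this step is a [1,6] shift of hydrogen from a methyl group, cis to the dipole on the far carbon of the vinyl group, to the nitrile carbon of a C-vinyl nitrile ylide, giving a 2-azatriene.

The left side is neutral overall but carries two formal charges. C6 is triple-bonded to the positive nitrogen N9, and N9 is bonded to the negative carbon C5, which bears one hydrogen and is bonded to C3. C3 is double-bonded to C4, and C1 has three hydrogens, H1 among them. C6 has none on this side. The pyridine ring joins C4 through a ring carbon two ring bonds from its own nitrogen.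

The right side has no formal charges. It is an open chain with three double bonds: C6 to N9, C5 to C3 and C4 to C1. C6 now bears the former H1 beside its methyl group, and C1 is a methylene end.

One bond is new on the product side, H1-C6, and one is gone, H1-C1: H1 passes from C1 to C6. C1-C4 rises to a double bond, C3-C5 rises to a double bond, and C4-C3 drops to a single bond.

A reaction energy is the difference between the reactant and the product, each at its lowest located minimum; the geometries come from B3LYP-D3(BJ)/def2-SVP and stay the same at both levels; the comparison is of electronic energies in the gas phase.

The reaction energy of this step is -21.5 kcal/mol at B3LYP-D3(BJ)/def2-SVP, -26.7 kcal/mol at ωB97M-V/def2-TZVP; that is a shift of -5.2 kcal/mol.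

In this class, with 166 steps counted, the median shift is -4.0 kcal/mol and eight of ten fall between -5.5 kcal/mol and -2.6 kcal/mol; this step is among those counted and lies inside that span.

On a further step of the class, the reaction energy at ωB97M-V/def2-TZVP is estimated as the one at B3LYP-D3(BJ)/def2-SVP less 4.0 kcal/mol; 1.5 kcal/mol is the margin, that span's farthest reach from its median; the margin tells how well the one level can stand in for the other in this class, not how accurate either is.

Worked on this step, -21.5 kcal/mol less 4.0 kcal/mol makes -25.5 kcal/mol; at ωB97M-V/def2-TZVP the calculation gives -26.7 kcal/mol, 1.2 kcal/mol away, inside the margin; taken over unchanged, the value at B3LYP-D3(BJ)/def2-SVP would lie 5.2 kcal/mol from the one at ωB97M-V/def2-TZVP.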